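Take the structures as the forecaster met them: `c1(C(=O)c2c(c(-c3ccc(cc3)OC)c(S(=O)(=O)C)cc2)C)cnn([c:5]1[O-:8])C(C)(C)C.[CH3:9][Cl:3]>>S(=O)(c1c(-c2ccc(cc2)OC)c(C)c(C(=O)c2cnn(C(C)(C)C)[c:5]2[O:8][CH3:9])cc1)(C)=O.[Cl-:3]`. The forecaster thought that O8 would attack the back of C9 and that chloride would leave from the opposite side. The change drawn is a displacement of halide from an alkyl halide by an aryloxide.

Now read the drawing with me. O8 carries the negative charge and sits on C5, a carbon of a five-membered ring with two nitrogens, and the next carbon of that ring carries the ketone. C9 bears three hydrogens and the chlorine. What kind of nucleophile would you call this oxygen? The forecaster reasoned that its charge should spread through the ring into the ketone. It thought the aryl ring with its sulfone group would draw off further charge. The forecaster judged that the result should be a soft, weakly basic oxygen anion.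

How high should the barrier be? The forecaster reasoned that a strong, localized oxide would have a transition state below the separate molecules. It argued that this anion should have an affinity for a methyl group only modestly greater than that of chloride. The forecaster concluded that the transition state should lie above the separate molecules. And the two bonds? The forecaster judged the step moderately exothermic and pictured a fairly central transition state. It expected C9-Cl3 to be clearly stretched and O8-C9 to be well beyond its final length.

What does the calculation say? Both geometries and energies were taken from OrbMol v2, which is a neural network potential. The measure is gas-phase electronic energy, from the separated molecules, save where noted. How high is the climb? The calculation arrives at a barrier of 10.9 kcal/mol. The blind guess of 10.0 kcal/mol for the barrier was 0.9 kcal/mol too low. The barrier belongs to one initial conformer.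

Next, look at the bonds in the saddle-point picture. Wiberg bond orders and charges were computed with GFN2-xTB. You find O8-C9 with a bond order of 0.45 at the saddle point and C9-Cl3 with a bond order of 0.40. Beside them stands C5-O8 with a bond order of 1.28. And the charge? The substrate has given up charge at the saddle point, and the chloromethane has taken up charge at the saddle point.

Now the lengths. The new bond gives you O8-C9 measuring 1.46 Å at the path's end, and next comes O8-C9 measuring 1.91 Å at the saddle. The guess of 1.97 Å for O8-C9 lay 0.06 Å too long. What about the bond that breaks? Here you read C9-Cl3 measuring 1.81 Å at the reactant end, and next comes C9-Cl3 measuring 2.34 Å in the transition structure. The guess of 2.14 Å for C9-Cl3 proved 0.20 Å too short. The potential was trained to match ωB97M-V/def2-TZVPD.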